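Which groups sit on the reacting atoms? The step as drawn is `C[c:6]1[n:3][n:2](-c2cccc(-c3ccco3)c2)[c:8](=O)[o:5]1>>C[C:6]#[N+:3][N-:2]c1cccc(-c2ccco2)c1.O=[C:8]=[O:5]`. As drawn, from left to right, this step is a loss of carbon dioxide from a 1,3,4-oxadiazol-2(3H)-one to a nitrile imine.

What does the reactant carry? Its five-membered ring runs from C6 through N3, N2, C8 and O5 and closes back onto C6. C6 bears a methyl group. N2 bears a phenyl ring, and that phenyl ring carries a furyl ring at the position meta to N2, joined through the furan carbon next to the furan oxygen. C8 bears the carbonyl oxygen outside the ring. N3 and O5 bear no group beyond their ring neighbours.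

Which bonds are cut? Two bonds break, both in the ring: C6-O5 and N2-C8. They lie on opposite sides of the ring. One fragment holds C6, N3 and N2 in a chain, and the other holds C8 and O5.

What becomes of the smaller fragment? C8 leaves with O5 and the carbonyl oxygen as carbon dioxide, `O=[C:8]=[O:5]`. C8-O5 rises to a double bond, and C8 now bears only its two oxygens.

What remains of the ring? The other product, `C[C:6]#[N+:3][N-:2]c1cccc(-c2ccco2)c1`, is an open chain with no ring through these atoms. C6 and N3 are joined by a new triple bond, with the methyl group as the only other substituent on C6. N3 bears a formal positive charge. N2 bears a formal negative charge and keeps the phenyl ring with its furyl ring.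

The geometries come from B3LYP-D3(BJ)/def2-SVP; the barriers, electronic energies in the gas phase, count from the reactant at its lowest located minimum. Between B3LYP-D3(BJ)/def2-SVP and B3LYP-D3(BJ)/def2-TZVP this step's barrier moves by -2.5 kcal/mol: from 54.1 kcal/mol to 51.6 kcal/mol. That move has a median of -2.8 kcal/mol in its class (35 steps computed alike) and runs from -3.3 kcal/mol to -2.5 kcal/mol in eight of ten: this step lies at the upper edge of that span. For a next step of this class computed alike: add the class's median to the barrier at B3LYP-D3(BJ)/def2-SVP and allow for 0.5 kcal/mol: so near the sum came to the barrier at B3LYP-D3(BJ)/def2-TZVP in eight of ten or more of these steps. For this step too the sum came within the allowance: 51.3 kcal/mol, 0.3 kcal/mol from its barrier at B3LYP-D3(BJ)/def2-TZVP.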